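Take the bonds that have to change in `CC(=O)c1ccc([N:7]2[CH2:9][C:1]2(C#N)C#N)cc1>>CC(=O)c1ccc([N+:7](=[CH2:9])[C-:1](C#N)C#N)cc1`. C1-C9 breaks. N7-C9 rises to a double bond. In the product N7 carries a positive formal charge and C1 a negative one, and the two cyano groups stay on C1. The reactant holds a three-membered ring, and the product has lost it. As drawn, from left to right, this step is a ring opening of an aziridine to an azomethine ylide.

Now you want to know what this step costs, and here you have to be careful with one phrase. What do we mean by "the barrier"? One saddle point can be quoted as several numbers, and all of them are correct. Which energy are you quoting, counted from which starting point, at which level, and in which medium? Those questions stay open for now, and we take them one at a time.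

You need a convention before any number. Energies are given in electronic energy at ωB97M-V/def2-TZVP//B3LYP-D3(BJ)/def2-SVP in the gas phase, unless something else is named, and a barrier is counted from the reactant at its lowest located minimum. How high is the saddle point on that footing? The calculation finds a barrier in electronic energy above the reactant at its lowest located minimum at ωB97M-V/def2-TZVP//B3LYP-D3(BJ)/def2-SVP in the gas phase that comes to 32.9 kcal/mol.

Where does the count begin? You have one reacting molecule here, with no second partner to bring in. The minimum at the reactant end of the path is a starting point of its own, though, so look at it separately. Here the path shows a barrier in electronic energy above the minimum at the reactant end of the path at ωB97M-V/def2-TZVP//B3LYP-D3(BJ)/def2-SVP in the gas phase that comes to 32.9 kcal/mol.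

What happens when you keep the same geometries and change the level? The barrier in electronic energy above the reactant at its lowest located minimum in the gas phase, always with the saddle point and the minima on both sides as optimised at B3LYP-D3(BJ)/def2-SVP, comes to 24.7 kcal/mol at B3LYP-D3(BJ)/def2-SVP, 32.8 kcal/mol at M06-2X/6-311+G(d,p), 30.6 kcal/mol at ωB97X-D/def2-SVP, 31.3 kcal/mol at ωB97X-D/def2-TZVP and 32.9 kcal/mol at ωB97M-V/def2-TZVP. How far does each one move against the level that produced the geometries? Three comparisons answer that. Set against B3LYP-D3(BJ)/def2-SVP, M06-2X/6-311+G(d,p)//B3LYP-D3(BJ)/def2-SVP raises the barrier, counted from the reactant at its lowest located minimum, by 8.1 kcal/mol, both in electronic energy in the gas phase. Next, set against B3LYP-D3(BJ)/def2-SVP, ωB97X-D/def2-SVP//B3LYP-D3(BJ)/def2-SVP raises the barrier, counted from the reactant at its lowest located minimum, by 5.9 kcal/mol, both in electronic energy in the gas phase. Then, set against B3LYP-D3(BJ)/def2-SVP, ωB97X-D/def2-TZVP//B3LYP-D3(BJ)/def2-SVP raises the barrier, counted from the reactant at its lowest located minimum, by 6.6 kcal/mol, both in electronic energy in the gas phase.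

One more setting remains, the medium. What does a continuum around the molecule do to the barrier? Take the two models of one solvent: going from the gas phase to a conductor-like polarizable continuum model of acetonitrile at B3LYP-D3(BJ)/def2-SVP, in electronic energy, lowers the barrier, counted from the reactant at its lowest located minimum, by 2.0 kcal/mol, while going from the gas phase to the SMD (solvation model based on density) continuum model of acetonitrile at B3LYP-D3(BJ)/def2-SVP, in electronic energy, lowers the barrier, counted from the reactant at its lowest located minimum, by 1.9 kcal/mol. Now the two models of the other solvent: going from the gas phase to a conductor-like polarizable continuum model of toluene at B3LYP-D3(BJ)/def2-SVP, in electronic energy, moves the barrier, counted from the reactant at its lowest located minimum, by 0.9 kcal/mol, which counts as about the same, while going from the gas phase to the SMD (solvation model based on density) continuum model of toluene at B3LYP-D3(BJ)/def2-SVP, in electronic energy, lowers the barrier, counted from the reactant at its lowest located minimum, by 1.2 kcal/mol.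

Where does the step lead, once you are past the saddle point? Look at the two ends of the path. The step shows a reaction energy in electronic energy between the minima at the two ends of the path at B3LYP-D3(BJ)/def2-SVP in the gas phase that comes to -0.1 kcal/mol. The path has a reaction energy in electronic energy between the minima at the two ends of the path at ωB97M-V/def2-TZVP//B3LYP-D3(BJ)/def2-SVP in the gas phase that comes to 7.8 kcal/mol.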